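Bonds to break in `C[C@@H:4]1[N:2]=[N:5][CH2:8][CH:3]=[C:1]1Oc1ccccc1>>C/[CH:4]=[C:1](/Oc1ccccc1)[CH:3]=[CH2:8].[N:2]#[N:5]`: C4-N2 and C8-N5; none has to be made between atoms that start apart. The step drawn here, read from left to right, is a retro-Diels-Alder loss of dinitrogen from a 3,6-dihydropyridazine to a diene.

The reactant `C[C@@H:4]1[N:2]=[N:5][CH2:8][CH:3]=[C:1]1Oc1ccccc1` is a six-membered ring with two adjacent nitrogens. Going round it, C4 is singly bonded to N2, N2 is double-bonded to N5, N5 is singly bonded to C8, C8 to C3, C3 is double-bonded to C1, and C1 closes back onto C4 by a single bond. C4 carries a methyl group and one hydrogen and is a stereocentre as drawn. C8 is a methylene carbon with two hydrogens, C3 has one hydrogen, and C1 has no hydrogen but carries a phenoxy group through its oxygen.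

The product side has two molecules. One is dinitrogen, `[N:2]#[N:5]`, made of N2 and N5, where N5-N2 rises to a triple bond. The other is the diene `[CH2:8]=[CH:3]/[C:1](=[CH:4]\C)Oc1ccccc1`, an open chain running C4, C1, C3, C8. Here C4-C1 rises to a double bond, C3-C8 rises to a double bond, and C1-C3 drops to a single bond. C4 is no longer a stereocentre, and C8 is now a terminal methylene. Across C4-C1, the methyl group and the phenoxy oxygen are drawn on opposite sides.

A reaction energy is the difference between the separate, relaxed molecules of the two sides; one set of geometries, optimised at B3LYP-D3(BJ)/def2-SVP, serves both levels; all energies are electronic energies in the gas phase. This step's reaction energy reads -37.2 kcal/mol at M06-2X/def2-TZVP and -35.9 kcal/mol at ωB97M-V/def2-TZVP, a shift of +1.3 kcal/mol. Among the 345 steps counted for this class, the shift has its median at +1.1 kcal/mol; +0.6 kcal/mol to +1.8 kcal/mol holds eight of ten; this step is among those counted and lies inside that span. As to a further step of the class, add 1.1 kcal/mol to its reaction energy at M06-2X/def2-TZVP to estimate the one at ωB97M-V/def2-TZVP, with a margin of 0.7 kcal/mol, that span's farthest reach from its median; such a margin covers the move from one level to the other and says nothing of the error left at the second. For this step the rule yields -37.2 kcal/mol plus 1.1 kcal/mol, that is -36.1 kcal/mol; the calculation at ωB97M-V/def2-TZVP has -35.9 kcal/mol; the difference, 0.2 kcal/mol, is inside the margin.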